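`C[S@+:2]([CH-:1]c1ccco1)[C:9](C)(C)[CH3:4]>>C[S:2][CH2:1]c1ccco1.C[C:9](C)=[CH2:4]`

`COC[CH-:1][S@+:2](C)[C:9](C)(C)[CH3:4]>>COC[CH2:1][S:2]C.C[C:9](C)=[CH2:4]`

Each of the two reactions drawn here, read from left to right, is an alpha',beta elimination of a free sulfonium ylide over five centres, the ylide carbon taking the beta hydrogen, giving an alkene and a sulfide.

Both reactants share one sulfonium core: S2 bears a methyl group, a tert-butyl group attached through its central carbon C9, and the ylide carbon C1. The formal charges are drawn as plus on S2 and minus on C1, two directly bonded atoms. C4 is one of the three methyl carbons of the tert-butyl group, and H4 is one of the hydrogens on C4. In both reactions the H4-C1 bond forms, the H4-C4 bond breaks and the C9-S2 bond breaks; C4-C9 rises to a double bond. The one group that is changed stands on C1, an atom that gains a bond. In the 2-furyl member, C1 carries a furan ring, joined through the ring carbon next to the ring oxygen. In the methoxymethyl member, C1 carries a methylene group that is bonded to a methoxy oxygen. Both reactions give the same alkene, isobutene, built from C9, C4 and the two remaining methyl groups. The other product in each is a neutral sulfide in which S2 keeps its methyl group and its bond to C1, and C1 holds the former H4, a second hydrogen and the member's group.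

Gaps of 1.0 kcal/mol or less are left uncalled; both members' barriers are counted from the reactant at its lowest located minimum; all barriers here come from one level, B3LYP-D3(BJ)/def2-SVP, in the gas phase; both kinds of energy rest on the geometries computed at B3LYP-D3(BJ)/def2-SVP, and the harmonic frequencies are computed there too; for the free energies every molecule counts as an ideal gas at 1 atm and 298.15 K. The 2-furyl member comes to a barrier of 14.1 kcal/mol in electronic energy, the methoxymethyl member to one of 13.8 kcal/mol; the gap, 0.3 kcal/mol, is too close to call. The 2-furyl member's barrier stands at 11.5 kcal/mol and the methoxymethyl member's at 10.4 kcal/mol in free energy: the methoxymethyl member has the lower barrier, by 1.1 kcal/mol. With the change of the kind of energy the 2-furyl member's barrier moves by -2.6 kcal/mol and the methoxymethyl member's by -3.4 kcal/mol; the gap between the two, counted as the methoxymethyl member's barrier less the 2-furyl member's, changes from -0.3 kcal/mol to -1.1 kcal/mol, by 0.8 kcal/mol. Over 40 counted pairs, made of 33 reactions of this class, a gap moves by 0.4 kcal/mol in the median where a barrier moves by 2.1 kcal/mol (sizes alone), and by 0.8 kcal/mol or less in eight pairs of ten; the order that is called in electronic energy, in 24 pairs, stands in free energy in 21, is turned round in none and is too close to call in 3; this pair is one of those counted. As for a further pair of this class, the gap in free energy is usually found within 0.8 kcal/mol of the gap in electronic energy; a barrier by itself moves by 2.1 kcal/mol in the median, at least twice as far as a gap (0.4 kcal/mol); the 0.8 kcal/mol comes from the spread of the gaps' moves and says nothing of the error of the harmonic treatment. Here the gap moves by 0.8 kcal/mol, which is within the allowance of 0.8 kcal/mol; too close to call in electronic energy, the pair's order is called in free energy: the methoxymethyl member has the lower barrier.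

How often such an estimate holds was counted on some computed cases of the class; for further cases it may hold less often.

Outside that comparison, on the same geometries, the more reliable ωB97M-V/def2-TZVP gives electronic barriers of 23.7 kcal/mol for the 2-furyl member and 23.2 kcal/mol for the methoxymethyl member.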